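Good morning, and put your calculators away. A forecaster who sees only the structures would first think of the oxazole ring on the alkyne. Here is the reaction, with labels on the reacting atoms: `C[C:6]1=[N+:4]([O-:7])CCC1.C[C:5]#[C:1]c1ncco1>>C[C@:6]12CCC[N:4]1[O:7][C:5](C)=[C:1]2c1ncco1`. As drawn, from left to right, this step is a 1,3-dipolar cycloaddition of a nitrone to an alkyne. Partner A is `C[C:6]1=[N+:4]([O-:7])CCC1`, which bears N4, C6 and O7, and partner B is `C[C:5]#[C:1]c1ncco1`, which bears C1 and C5.

Read the drawing with me before anything else. In partner A, C6 carries a methyl group and belongs to a five-membered ring, where it is doubly bonded to the positively charged N4. That nitrogen also bears the negatively charged O7. In partner B, C5 carries a methyl group and C1 carries the oxazole ring. Which bonds must form? Two of them, C6-C1 and O7-C5, and they close a new five-membered ring of C6, N4, O7, C5 and C1. C6-N4 drops to a single bond, and C1-C5 drops from a triple to a double bond.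

What would you do next with no computer at hand? The forecaster reasoned that the oxazole ring would lower the unoccupied orbital of the alkyne. It reasoned that the bigger coefficient of that orbital would sit on C5, the carbon remote from the ring. O7 was thought to attack at that carbon. The forecaster therefore expected O7-C5 to be the shorter of the two forming bonds at the saddle point. To the forecaster, the methyl group on C6 would stretch C6-C1 further. And the barrier? The forecaster argued that the methyl group on C6 and the two substituents on the alkyne would push it upward. The forecaster pictured both new bonds as partly made at the saddle point, and it judged the transition state to be central along the path.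

Now we turn to the calculation, whose terms you need at once: what follows is free energy (low modes after Grimme, 1 atm) at ωB97M-V/def2-TZVP on geometries from B3LYP-D3(BJ)/def2-SVP in the gas phase, with each barrier counted from the complex of the two partners, wherever nothing else is named. How high is the climb? The calculation gives a barrier of 19.9 kcal/mol above the complex of the two partners, in free energy (low modes after Grimme, 1 atm) at ωB97M-V/def2-TZVP//B3LYP-D3(BJ)/def2-SVP in the gas phase. The blind forecast of 21.0 kcal/mol for the barrier in free energy (low modes after Grimme, 1 atm) above the complex of the two partners at ωB97M-V/def2-TZVP//B3LYP-D3(BJ)/def2-SVP in the gas phase proved 1.1 kcal/mol too high, which counts as a hit. Where does the path end? The two ends are separated by a reaction energy that comes to -39.1 kcal/mol between the minima at the two ends of the path, in free energy (low modes after Grimme, 1 atm) at ωB97M-V/def2-TZVP//B3LYP-D3(BJ)/def2-SVP in the gas phase. Which pair of frontier orbitals lies closer? The gap from the HOMO of partner A to the LUMO of partner B at B3LYP-D3(BJ)/def2-SVP, 4.5 eV, is smaller than the gap from the HOMO of partner B to the LUMO of partner A at B3LYP-D3(BJ)/def2-SVP, 6.2 eV.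

What kind of path is this? The path runs in one stage. Now look at the saddle point itself, starting with the carbon-carbon contact, where the optimised structure has C6-C1 at 2.29 Å at the transition state. The forecast of 2.35 Å for C6-C1 proved 0.06 Å too long, which counts as a hit. On the oxygen side you find O7-C5 at 2.01 Å. The forecast of 2.05 Å for O7-C5 proved 0.04 Å too long, which counts as a hit. For scale, the finished ring has C6-C1 at 1.52 Å at the product end of the path and O7-C5 at 1.35 Å.

Before we ask how far the electrons have moved, one definition: bond orders are Wiberg bond orders in the IAO basis and charges are IAO charges, at B3LYP-D3(BJ)/def2-SVP. Take the nitrone oxygen, where the calculation sets a charge of -0.55 e on O7 at the reactant end of the path beside a charge of -0.43 e on O7 at the transition state. Its partner atom C5 shows a charge of 0.03 e on C5 at the reactant end of the path and then a charge of 0.08 e on C5 at the transition state. What about the bonds? The saddle point carries a C6-C1 bond order of 0.28 and an O7-C5 bond order of 0.35. Among the bonds already present in the partners, it shows a C6-N4 bond order of 1.37, a C1-C5 bond order of 2.29 and an N4-O7 bond order of 1.20. How far have the new bonds come? C6-C1 has made 29% of its change in bond order, and O7-C5 has made 32% of its change in bond order. O7-C5 and C6-C1 are about equally far along at the transition state. The two forming bonds have made 30% of their change in bond order on average at the transition state. The blind forecast that the transition state would be central does not hold: the transition state is early.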